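The forecaster thought at once of a single four-centre event. A hydrogen would migrate while a nitrogen attacks, and the forecaster expected no intermediate between the two ends. I want to retrace that reasoning and then walk through the calculation.

I start with what is drawn. Partner A is `N#C[CH:9]=O`, which bears H9 and C9, and partner B is `[CH2:8]=[NH:1]`, which bears N1 and C8. The labelled reaction is `[NH:1]=[CH2:8].N#C[CH:9]=O>>N#C[C:9](=O)[NH:1][CH3:8]`. I read the changes off the drawing. N1-C9 forms. C8-H9 forms. C9-H9 breaks. C8-N1 is drawn double at the start and drops to a single bond. The product is `[CH3:8][NH:1][C:9](=O)C#N`. The reacting atoms N1, C8, H9 and C9 close a ring of four atoms at the transition state.

Now the forecast. The forecaster reasoned that such a tight ring should be costly. It reasoned that the cyano group on C9 should help. That group was thought to make the carbonyl carbon a strong electrophile, and it was thought to weaken the bond from that carbon to its hydrogen. The forecaster judged the imine nitrogen a good nucleophile. It expected the imine carbon to take up the hydrogen as electron density flows from nitrogen into the new bond. The forecaster pictured a partly formed tetrahedral adduct, and it expected the hydrogen shift to supply the larger part of the cost. The forecaster concluded that the barrier should come out tempered by these helps. It expected the nitrogen-carbon contact to be already short at the saddle point. It expected the breaking bond to hydrogen to be clearly stretched. The forecaster guessed that the transition state as a whole would be central between the two ends.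

I commit to that as the starting position and move on to the geometry.

I take the new bond to nitrogen. The optimised saddle point has N1-C9 measuring 1.69 Å at the transition state, on the way to N1-C9 measuring 1.36 Å at the product end of the path. On this distance, the blind forecast of 1.60 Å for N1-C9 at the transition state was 0.09 Å too short, which counts as a hit.

Next I take the bond that has to go. The path begins with C9-H9 measuring 1.11 Å at the reactant end of the path, and the saddle point shows C9-H9 measuring 1.31 Å at the transition state. The forecast of 1.40 Å for C9-H9 was 0.09 Å too long, which counts as a hit.

The third contact closes the ring. I find C8-H9 measuring 1.63 Å, against C8-H9 measuring 1.10 Å at the product end of the path.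

Lengths are one measure. I want a second one. A convention comes with it: bond orders are Wiberg bond orders in the IAO basis and charges are IAO charges, at B3LYP-D3(BJ)/def2-SVP. For the bond to nitrogen, N1-C9 has covered 48% of the way to its product bond order at the transition state. For the bond being given up, C9-H9 has covered 38% of the way to its product bond order. For the new bond to hydrogen, C8-H9 has covered 27% of the way to its product bond order. The former double bond shows a C8-N1 bond order of 1.32. Between the two new bonds, N1-C9 is further along than C8-H9 at the transition state. Over the whole set, the three forming and breaking bonds have made 38% of their change in bond order on average at the transition state. Where the saddle point lies on the path: the blind forecast that the transition state would be central does not hold: the transition state is early.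

How does charge move between the molecules? In the calculation, partner B has given up 0.16 e of charge at the transition state. The frontier orbitals can be set beside that: the gap from the HOMO of partner A to the LUMO of partner B at B3LYP-D3(BJ)/def2-SVP, 8.3 eV, is larger than the gap from the HOMO of partner B to the LUMO of partner A at B3LYP-D3(BJ)/def2-SVP, 4.2 eV.

What remains is the energy. I fix the convention before any value: unless something else is named, an energy here is an electronic energy at ωB97M-V/def2-TZVP on geometries from B3LYP-D3(BJ)/def2-SVP in the gas phase, and a barrier is counted from the complex of the two partners. The two ends of the path are separated by a reaction energy of -37.1 kcal/mol in electronic energy between the minima at the two ends of the path at ωB97M-V/def2-TZVP//B3LYP-D3(BJ)/def2-SVP in the gas phase. How high is the climb between them? One functional returns a barrier of 58.6 kcal/mol in electronic energy above the complex of the two partners at B3LYP-D3(BJ)/def2-SVP in the gas phase. A second returns a barrier of 61.0 kcal/mol in electronic energy above the complex of the two partners at M06-2X/def2-TZVP//B3LYP-D3(BJ)/def2-SVP in the gas phase. The third, my reference, returns a barrier of 61.0 kcal/mol in electronic energy above the complex of the two partners at ωB97M-V/def2-TZVP//B3LYP-D3(BJ)/def2-SVP in the gas phase. As for the height, the blind forecast of 31.0 kcal/mol for the barrier in electronic energy above the complex of the two partners at ωB97M-V/def2-TZVP//B3LYP-D3(BJ)/def2-SVP in the gas phase was 30.0 kcal/mol too low.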